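Which bonds break and which change their drawn order in `CC(C)O[C:3]1=[C:10](Cl)[C:6](=[O:5])[C:1](=[O:2])[N:7]1C>>CC(C)O/[C:3]([C:10](Cl)=[C:6]=[O:5])=[N:7]\C.[C-:1]#[O+:2]`, and where does the shift of this step's barrier stand in its class?

The step drawn here, read from left to right, is a loss of carbon monoxide from a pyrrole-2,3-dione to an imidoylketene.

The bonds to break are N7-C1 and C1-C6, and both belong to the same carbon, C1. The reactant is a five-membered ring of one nitrogen and four carbons, closed through N7, C1, C6, C10 and C3. C1 and C6 are neighbouring carbonyl carbons, C1 carrying O2 and C6 carrying O5. N7 bears a methyl group, C3 bears an isopropoxy group through its oxygen, and C10 bears a chlorine atom. The two breaks open the ring and release C1 with O2 as carbon monoxide. C1-O2, drawn double in the reactant, is the triple bond of that molecule, with a formal negative charge on C1 and a formal positive charge on O2. In the open-chain product, N7-C3 rises to a double bond, which makes C3 an imine carbon. C10-C3 drops to a single bond. C6-C10 rises to a double bond, and C6 is the ketene carbon, bonded to C10 and O5.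

Nothing was optimised in a solvent model: the gas-phase geometries are kept, and the energy in such a model is computed on them as they are; all barriers rest on electronic energies from B3LYP-D3(BJ)/def2-SVP; a barrier is counted from the reactant at its lowest located minimum.

In the gas phase this step's barrier is 50.2 kcal/mol; in a conductor-like polarizable continuum model of toluene it is 53.6 kcal/mol; that makes a shift of +3.4 kcal/mol.

In the class as counted, 245 steps, a median shift of +2.8 kcal/mol is found, and a span of +2.1 kcal/mol to +3.2 kcal/mol for eight of ten; this step, itself counted, lies above that span.

For a further step that belongs to this class, add 2.8 kcal/mol to the value in the gas phase, and the result estimates that step's barrier in the conductor-like model of toluene, in most cases within 0.7 kcal/mol (so far does the span reach from its median); such a margin leaves the continuum model's own error aside.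

For the step at hand, 50.2 kcal/mol plus 2.8 kcal/mol gives 53.0 kcal/mol; in the conductor-like model of toluene the calculation finds 53.6 kcal/mol, a distance of 0.6 kcal/mol, inside the margin; the barrier in the gas phase, left as it is, lies 3.4 kcal/mol from the value computed in the conductor-like model of toluene; the margin goes by the span's longer side, so a step past the end that lies nearer the median may still be inside it.

How often such an estimate holds was counted on some computed cases of the class; for further cases it may hold less often.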